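`C/[C:7](c1cccc(Cl)c1)=[S+:3]\[O-:4].FC(F)(F)[C:5]#[CH:2]`

Both reactions use the same alkyne, `[CH:2]#[C:5]C(F)(F)F`, with a trifluoromethyl group on C5 and a hydrogen on C2. Both also use the same three-atom partner: C7 carries a methyl group and is double-bonded to a positively charged sulfur, S3, which in turn carries a negatively charged oxygen, O4. Here is the 3-chlorophenyl member as drawn: `C/[C:7](c1cccc(Cl)c1)=[S+:3]\[O-:4].FC(F)(F)[C:5]#[CH:2]>>C[C@:7]1(c2cccc(Cl)c2)[S:3][O:4][CH:2]=[C:5]1C(F)(F)F`. Here is the 1,3-dioxolan-2-yl member: `C/[C:7](C1OCCO1)=[S+:3]\[O-:4].FC(F)(F)[C:5]#[CH:2]>>C[C@@:7]1(C2OCCO2)[S:3][O:4][CH:2]=[C:5]1C(F)(F)F`.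

Reading across the arrow, C7-C5 forms, O4-C2 forms, C2-C5 drops from a triple to a double bond, and C7-S3 drops to a single bond. Two new bonds tie the alkyne onto the partner, and a ring of five atoms results: C7, S3, O4, C2 and C5.

The one thing I have changed is the remaining group on C7. In one member it is a 3-chlorophenyl ring, joined through a ring carbon. In the other it is a 1,3-dioxolan-2-yl ring, joined through the carbon between its two oxygens. Either way the group sits directly on an atom that gains a bond in this step. Nothing else differs between the two flasks I am picturing.

That leaves some plain questions. What does the swap do to the barrier? How long is the new bond at C7 at the transition state? What happens at the other end of the forming ring, at O4-C2? And where does each reaction finish?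

Start with the barrier. What follows is electronic energy at ωB97M-V/def2-TZVP on geometries from B3LYP-D3(BJ)/def2-SVP in the gas phase wherever nothing else is named, with each barrier counted from the separated molecules. Going from the 1,3-dioxolan-2-yl member to the 3-chlorophenyl member lowers the barrier in electronic energy above the separated molecules at ωB97M-V/def2-TZVP//B3LYP-D3(BJ)/def2-SVP in the gas phase by 2.4 kcal/mol, from 19.8 kcal/mol to 17.4 kcal/mol.

Now for the transition states. The bond orders are of Wiberg's kind, in the IAO basis, at B3LYP-D3(BJ)/def2-SVP. The bond made at the carbon bearing the swapped group is the one to inspect, and here C7-C5 at the transition state of the 3-chlorophenyl member, 2.40 Å, is longer than that bond at the transition state of the 1,3-dioxolan-2-yl member, 2.36 Å.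

Next comes O4-C2, the other new bond. The two optimised structures have 2.40 Å for C7-C5 and 1.99 Å for O4-C2 at the transition state of the 3-chlorophenyl member, and 2.36 Å for C7-C5 and 2.01 Å for O4-C2 at the transition state of the 1,3-dioxolan-2-yl member. The two members are about the same in the O4-C2 distance, the share of its change in bond order that C7-C5 has made and the share of its change in bond order that O4-C2 has made, all at the transition state.

How evenly do the two new bonds come on in the dioxolane case? The calculation has an answer: O4-C2 and C7-C5 are about equally far along at the transition state of the 1,3-dioxolan-2-yl member. And how far along the path does the saddle point sit? For this pair, the transition state is early in both members.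

Then there is the end of the step, with the ring closed. The reaction energy in electronic energy between the separate, relaxed molecules of the two sides at ωB97M-V/def2-TZVP//B3LYP-D3(BJ)/def2-SVP in the gas phase for the 1,3-dioxolan-2-yl member, -60.2 kcal/mol, is lower than that for the 3-chlorophenyl member, -54.4 kcal/mol.

Finally, the barrier in electronic energy above the separated molecules at B3LYP-D3(BJ)/def2-SVP in the gas phase for the 1,3-dioxolan-2-yl member, 8.7 kcal/mol, is higher than that for the 3-chlorophenyl member, 6.8 kcal/mol.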